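I start from the drawing. `[Pd+:6]<-1([C@H:4]([CH2:5]c2c([nH]c(-c3oc(nn3)-c3cc(c(n3C)Br)Br)c2)Br)C(OC)=O)<-[P:3](C(C)C)(CC[P:1]1(C(C)C)C(C)C)C(C)C>>[PdH+:6]<-1<-2(<-[P:1](CC[P:3]2(C(C)C)C(C)C)(C(C)C)C(C)C)<-[CH:5](=[CH:4]1C(=O)OC)c1cc(-c2oc(nn2)-c2cc(Br)c(Br)n2C)[nH]c1Br`

I begin at the far end of the starting structure. There I find a pyrrole with a methyl on its ring nitrogen and bromines on neighbouring carbons. That ring hangs on an oxadiazole. The oxadiazole hangs in turn on a second pyrrole, this one with a hydrogen on its ring nitrogen and a bromine beside that nitrogen. From the second pyrrole I step to C5, a methylene that holds H5. Then comes C4, which carries a methyl ester. C4 is bonded to Pd6, and with that I have reached the metal. An arrow in the drawing shows a ligand atom that lends electrons to the metal, and neighbouring carbons with arrows are held side-on as one unit. The neural network potential OrbMol v2 provided geometries and energies. I take stock of the metal now. The ligands on Pd6 at the start include bis(diisopropylphosphino)ethane. P1 and P3 close a ring with Pd6 through their ethane bridge. What happens here is the loss of a beta hydrogen from a cationic palladium alkyl to the metal. I mark the atoms that move. As drawn, Pd6-H5 forms, and C5-H5 breaks; C5 joins Pd6 as part of the bound alkene. The ester stays on C4, and the heteroaryl chain stays on C5.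

The drawing leaves me some questions. What charge does the whole thing carry? The complex is a cation with one charge, treated without a counterion. This is a single step of the cycle, from a complex treated as already formed. Does anything sit in the open place on the metal at the start? It is not drawn, but at the start H5 and C5 are already held by Pd6, an agostic contact. What lies opposite what on the metal? On Pd6, C4 lies opposite P1 at the start and the former H5 opposite P3 at the end; rearranged forms were not computed. How do the alkene's groups lie at the end? The bound alkene ends with its two groups on opposite sides of the double bond.

Now I walk the shape. I follow the moving atom first. C5-H5 moves from 1.21 Å in the first minimum to 1.70 Å in the transition structure. Pd6-H5 is 1.59 Å at the saddle and 1.57 Å in the second minimum. Then I turn to the carbon chain on the metal. In the first minimum Pd6-C5 is 2.30 Å, at the transition state 2.28 Å. Pd6-C4 goes from 2.07 Å through 2.16 Å in the transition state to 2.29 Å. In the first minimum C4-C5 is 1.49 Å, at the saddle point 1.41 Å, in the second minimum 1.37 Å. I finish on the other side of the metal. In the first minimum Pd6-P3 is 2.28 Å, at the saddle point 2.35 Å, in the second minimum 2.39 Å. In the first minimum Pd6-P1 is 2.33 Å, at the transition state 2.28 Å, in the second minimum 2.24 Å. The angle C4-Pd6-P3 runs from 107° through 106° at the transition state to 100°.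

I come to the energies last. OrbMol v2 approximates ωB97M-V/def2-TZVPD, and a small network trained at this level on similar steps corrected the electronic energies. Zero-point energy is not part of the electronic energies, while a hydrogen moves in this step. Energies are gas-phase electronic energy, measured from the starting minimum. The path crosses a saddle point 3.5 kcal/mol above the start. A single starting conformer lies behind the barrier. The end minus the start is 0.3 kcal/mol, too little to call one the lower.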